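`Br[c:4]1[cH:5][cH:3]o[cH:9]1.C[C:6](C#N)=[CH2:8]`

Let us draw the ring of atoms in which the bonds change: C3, C5, C4 and C9 come from `Br[c:4]1[cH:5][cH:3]o[cH:9]1`, C6 and C8 from `C[C:6](C#N)=[CH2:8]`, and at the saddle point these reacting atoms form a ring of six, in the exo shape.

Now we read the partners as drawn. In the furan, C3 and C9 are the two carbons next to the oxygen, and bromine is attached to C4. In the alkene, C6 carries both the methyl group and the cyano group, while C8 is the plain methylene end. Two bonds form: C3-C8 forms, and C9-C6 forms. Inside the furan, C3-C5 drops to a single bond and C4-C9 drops to a single bond, while C5-C4 rises to a double bond. In the alkene, C8-C6 drops to a single bond. What we end with is `C[C@:6]1(C#N)[C@H:9]2O[C@H:3]([CH:5]=[C:4]2Br)[CH2:8]1`, a bicycle with the oxygen as its bridge between C3 and C9, the bromine still on C4, and the substituted carbon C6 joined to C9, the carbon beside C4.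

So much for the arrows on the board. What does this step cost, and what does it give back? And how does each answer depend on the level that we name with it? Before any number we fix our convention: energies are given in electronic energy at B3LYP-D3(BJ)/def2-SVP in the gas phase, unless something else is named, and a barrier is counted from the separated molecules. The geometries of the saddle point and of the minima on both sides were optimised at B3LYP-D3(BJ)/def2-SVP; the other two levels are single points on those geometries.

We start with the geometry's own level, where the computed climb is a barrier of 16.7 kcal/mol in electronic energy above the separated molecules at B3LYP-D3(BJ)/def2-SVP in the gas phase. For the return we get a -9.6 kcal/mol reaction energy in electronic energy between the separate, relaxed molecules of the two sides at B3LYP-D3(BJ)/def2-SVP in the gas phase.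

Next on our board is the second level, and here we write a barrier of 17.4 kcal/mol in electronic energy above the separated molecules at M06-2X/6-31G(d)//B3LYP-D3(BJ)/def2-SVP in the gas phase. Set against the starting level, in electronic energy in the gas phase, the change from B3LYP-D3(BJ)/def2-SVP to M06-2X/6-31G(d)//B3LYP-D3(BJ)/def2-SVP moves the barrier, counted from the separated molecules, by 0.7 kcal/mol, which counts as about the same. Beside it goes a -16.0 kcal/mol reaction energy in electronic energy between the separate, relaxed molecules of the two sides at M06-2X/6-31G(d)//B3LYP-D3(BJ)/def2-SVP in the gas phase.

That leaves the third level, for which the single points yield a barrier of 13.2 kcal/mol in electronic energy above the separated molecules at PBE0-D3(BJ)/def2-SVP//B3LYP-D3(BJ)/def2-SVP in the gas phase, with a -18.5 kcal/mol reaction energy in electronic energy between the separate, relaxed molecules of the two sides at PBE0-D3(BJ)/def2-SVP//B3LYP-D3(BJ)/def2-SVP in the gas phase. As for the shift, in electronic energy in the gas phase, the change from B3LYP-D3(BJ)/def2-SVP to PBE0-D3(BJ)/def2-SVP//B3LYP-D3(BJ)/def2-SVP lowers the barrier, counted from the separated molecules, by 3.6 kcal/mol.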